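`[H]/N=C1/[CH-:8][C@H:3](N)[N+:4]1=C`

The bonds to be made and broken lie among C8, C3 and N4 in `[H]/N=C1/[CH-:8][C@H:3](N)[N+:4]1=C>>[H]/N=C(/[CH:8]=[CH:3]/N)[N:4]=C`. The steps of one class all share one pattern of changing bonds between the same elements; in this step a carbon-nitrogen bond breaks and a carbon-carbon single bond becomes a double bond; the members are steps that start from one molecule, taken from a public data set and computed anew. The sorting looks at the changing bonds and at which of them share an atom, at nothing beyond in the molecule; the members hold up to 10 non-hydrogen atoms. The reactant is one molecule built on a four-membered ring: an unlabelled carbon, then C8, C3 and N4 in turn, with a bond from N4 closing the ring at the unlabelled carbon. C8 carries one hydrogen and the formal negative charge. C3 is a stereocentre with one hydrogen and an amino group, bonded to both C8 and N4. N4 carries the formal positive charge, and besides its two ring bonds it has a double bond to an exocyclic methylene carbon. The unlabelled ring carbon bears an exocyclic imine group whose nitrogen holds a hydrogen. C3-N4 breaks, which opens the ring, and C8-C3 rises to a double bond. The product is an open chain with both formal charges gone: C8 and C3 each bear one hydrogen, C3 also keeps the amino group, and N4 is a neutral nitrogen joined to the unlabelled carbon and doubly bonded to the methylene carbon. The new double bond is drawn with the amino group and the unlabelled carbon on opposite sides. Gas phase, electronic energies, barriers from the minimum at the reactant end of the path; the geometries come from B3LYP-D3(BJ)/def2-SVP. Between B3LYP/def2-SVP and B3LYP-D3(BJ)/def2-SVP this step's barrier moves by +0.2 kcal/mol: from 1.8 kcal/mol to 2.0 kcal/mol. The class's own record, 87 steps computed alike: a median move of +0.2 kcal/mol, eight of ten from -0.1 kcal/mol to +0.5 kcal/mol: this step lies inside that span. +0.2 kcal/mol: so small is the class's median move between B3LYP/def2-SVP and B3LYP-D3(BJ)/def2-SVP; for a next step of this class computed alike the allowance is what matters, 0.3 kcal/mol around the barrier at B3LYP/def2-SVP with the median added; eight of ten or more of the counted steps lay inside. Taken as it is, this step's barrier at B3LYP/def2-SVP misses the one at B3LYP-D3(BJ)/def2-SVP by 0.2 kcal/mol; once the median is added the distance is 0.0 kcal/mol (the sum: 2.0 kcal/mol): within the allowance. The 87 steps counted include this step.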